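`Brc1ccc([C:1](/[CH:8]=[CH:4]\[CH:7]=[CH2:6])=[CH2:9])cc1>>Brc1ccc([C:1]2=[CH:8][CH:4]=[CH:7][CH2:6][CH2:9]2)cc1`

`OC[C:1](/[CH:8]=[CH:4]\[CH:7]=[CH2:6])=[CH2:9]>>OC[C:1]1=[CH:8][CH:4]=[CH:7][CH2:6][CH2:9]1`

Read from left to right, both reactions drawn here are of one class: each is a 6 pi electrocyclic ring closure.

The carbon chain is the same in the 4-bromophenyl member and the hydroxymethyl member: an open triene of six carbons, running C9, C1, C8, C4, C7, C6, with double bonds at C1-C9, C4-C8 and C6-C7. Both ends of the chain are methylene groups, C9 and C6, and the middle double bond, C4-C8, is drawn cis. In both reactions the two ends join: C6-C9 forms, and it is the one new bond. No bond breaks as drawn. The double bonds shift along the chain instead. C1-C9, C4-C8 and C6-C7 each drop to a single bond, and C8-C1 and C7-C4 each rise to a double bond.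

The one thing changed is the group on C1. In the 4-bromophenyl member, C1 carries a benzene ring with bromine para to the chain. In the hydroxymethyl member, it carries a methylene bearing a hydroxyl group. C1 is itself an atom whose bonds change, and it stands right next to C9, one end of the new bond. Each product is a six-membered carbon ring with two neighbouring double bonds. The group stays on C1, and C6 and C9 are now the ring's two methylene carbons.

Both media are asked on one set of geometries, optimised in the gas phase; the two barriers have one kind of zero: the reactant at its lowest located minimum; every barrier below is an electronic energy at B3LYP-D3(BJ)/def2-SVP; which barrier is the lower is said only for gaps over 1.0 kcal/mol.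

In the gas phase, the 4-bromophenyl member has a barrier of 24.0 kcal/mol and the hydroxymethyl member one of 26.0 kcal/mol: the two lie 2.0 kcal/mol apart, and the 4-bromophenyl member has the lower barrier.

In a conductor-like polarizable continuum model of acetonitrile the barrier is 23.7 kcal/mol for the 4-bromophenyl member and 25.8 kcal/mol for the hydroxymethyl member, a gap of 2.1 kcal/mol with the 4-bromophenyl member as the lower.

The change from the gas phase to the conductor-like model of acetonitrile moves the 4-bromophenyl member's barrier by -0.3 kcal/mol and the hydroxymethyl member's by -0.2 kcal/mol; the gap between the two, counted as the hydroxymethyl member's barrier less the 4-bromophenyl member's, changes from +2.0 kcal/mol to +2.1 kcal/mol, by 0.1 kcal/mol.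

Over 108 counted pairs, made of 88 reactions of this class, a single barrier moves by a median of 0.2 kcal/mol, the gap of a pair by a median of 0.2 kcal/mol, signs left aside; eight of ten gaps keep within 0.5 kcal/mol; of the 74 pairs whose gap is called in the gas phase, the order is kept in the conductor-like model of acetonitrile by 67, turned round by none and too close to call for 7; the count holds this pair too.

Turning to a further pair of the class, the gap in the gas phase stands for the gap in the conductor-like model of acetonitrile, give or take 0.5 kcal/mol in eight cases of ten; the barriers themselves move no further in this class: 0.2 kcal/mol in the median against 0.2 kcal/mol; these numbers are on the change of medium alone, not on how true the continuum model is.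

With 0.1 kcal/mol, the move of this pair's gap lies within the 0.5 kcal/mol that eight of ten keep; the order of the two holds, with the 4-bromophenyl member the lower in the gas phase as in the conductor-like model of acetonitrile.

How often such an estimate holds was counted on some computed cases of the class; for further cases it may hold less often.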